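In `COC(=O)c1cccc([C:5]#[N+:2][S-:3])c1.[CH:9]#[CH:1]>>COC(=O)c1cccc(-[c:5]2[n:2][s:3][cH:1][cH:9]2)c1`, two bonds have to be made, C5-C9 and S3-C1, and none has to be broken. The step drawn here, read from left to right, is a 1,3-dipolar cycloaddition of a nitrile sulfide to an alkyne. The left side holds two molecules. One is `COC(=O)c1cccc([C:5]#[N+:2][S-:3])c1`, a benzene ring that carries a methyl ester group and, meta to that group, a chain of three atoms. The chain is attached to the benzene ring through C5, a carbon joined to N2 by a triple bond. N2 bears a formal positive charge and has a single bond to S3, the chain end, which bears a formal negative charge and has no other substituent. The other molecule is `[CH:9]#[CH:1]`, acetylene, in which C9 and C1 share a triple bond and each carries one hydrogen. The right side holds one molecule, `COC(=O)c1cccc(-[c:5]2[n:2][s:3][cH:1][cH:9]2)c1`, in which the chain has become part of a five-membered isothiazole ring with no formal charges. Its ring atoms, in order, are C5, N2, S3, C1 and C9. C5 bears the benzene ring and now has C9 as a new neighbour. S3 sits between N2 and C1, and C1 and C9 each carry their hydrogen. As the product is drawn with alternating bonds, C5-N2 drops to a double bond. C9-C1 drops to a double bond as well. By reaction energy is meant the difference between the separate, relaxed molecules of the two sides; the comparison is of electronic energies in the gas phase; one set of geometries, optimised at B3LYP-D3(BJ)/def2-SVP, serves both levels. The reaction energy of this step is -77.5 kcal/mol at B3LYP/def2-SVP, -83.6 kcal/mol at B3LYP-D3(BJ)/def2-SVP: the reaction energy shifts by -6.1 kcal/mol. Within the class, over 396 counted steps, the shift has its median at -8.8 kcal/mol; -10.6 kcal/mol to -7.0 kcal/mol holds eight of ten; among those counted, this step lies over that span. Given a further step of the class, take 8.8 kcal/mol off its reaction energy at B3LYP/def2-SVP to estimate the one at B3LYP-D3(BJ)/def2-SVP; 1.8 kcal/mol is the margin (how far that span reaches from its median); the margin is on the shift between the two levels alone, not on how accurate either level is. Applied to this step, the rule turns -77.5 kcal/mol into -86.3 kcal/mol (less 8.8 kcal/mol); the value computed at B3LYP-D3(BJ)/def2-SVP is -83.6 kcal/mol, 2.7 kcal/mol away, outside the margin.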